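In `C[C:7](N)=[O:2]` the carbonyl carbon C7 carries a methyl group and an amino group and is doubly bonded to O2. In `[H]/N=[CH:9]/[NH2:6]` the central carbon C9 carries the hydrogen H9, an imine nitrogen with its own hydrogen, and the amino nitrogen N6, which holds H6. The products are `C[CH:7](N)[OH:2]` and `N=[C:9]=[NH:6]`; two hydrogens pass from one molecule to the other in the same step. The bond C9-H9 breaks and the bond C7-H9 forms, which places H9 on the former carbonyl carbon. The bond N6-H6 breaks and the bond O2-H6 forms, which turns the carbonyl oxygen into a hydroxyl group. Within the drawn structures C7-O2 drops to a single bond and N6-C9 rises to a double bond, leaving C9 with two double bonds to nitrogen. At the saddle point the reacting atoms C7, O2, H6, N6, C9 and H9 form a ring of six atoms. The saddle point and the minima on both sides were optimised at B3LYP-D3(BJ)/def2-SVP in the gas phase; every other level enters as a single point on those structures. How high is the barrier of this double hydrogen transfer? How much does the number move when the dispersion term is left out, and how much when the level is changed altogether? What does the reaction energy do under the same changes? As a convention, energies are given in electronic energy at B3LYP-D3(BJ)/def2-SVP in the gas phase, unless something else is named, and a barrier is counted from the separated molecules. As for the dispersion term, at B3LYP-D3(BJ)/def2-SVP, in electronic energy, the D3(BJ) dispersion term lowers the barrier, counted from the separated molecules, by 4.4 kcal/mol. As for the other level, set against B3LYP-D3(BJ)/def2-SVP, M06-2X/def2-TZVP//B3LYP-D3(BJ)/def2-SVP raises the barrier, counted from the separated molecules, by 7.3 kcal/mol, both in electronic energy in the gas phase. The barriers themselves come next. According to the calculation, keeping the structures of the saddle point and of the minima on both sides as B3LYP-D3(BJ)/def2-SVP gave them, the barrier in electronic energy above the separated molecules in the gas phase is 49.0 kcal/mol at B3LYP-D3(BJ)/def2-SVP, 53.4 kcal/mol at B3LYP/def2-SVP and 56.3 kcal/mol at M06-2X/def2-TZVP. The balance between the two sides is a separate matter. At the level of the geometry the calculation gives a 26.9 kcal/mol reaction energy in electronic energy between the separate, relaxed molecules of the two sides at B3LYP-D3(BJ)/def2-SVP in the gas phase. With the dispersion term left out it gives a 27.0 kcal/mol reaction energy in electronic energy between the separate, relaxed molecules of the two sides at B3LYP/def2-SVP//B3LYP-D3(BJ)/def2-SVP in the gas phase. For the remaining level it gives a 22.9 kcal/mol reaction energy in electronic energy between the separate, relaxed molecules of the two sides at M06-2X/def2-TZVP//B3LYP-D3(BJ)/def2-SVP in the gas phase.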